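`Fc1ccc([C:7]#[N+:2][O-:4])cc1.C[C:5](C=O)=[CH2:6]>>C[C@@:5]1(C=O)[C:7](c2ccc(F)cc2)=[N:2][O:4][CH2:6]1`

`Fc1ccc([C:7]#[N+:2][O-:4])cc1.C[C:5](C)=[CH2:6]>>C[C:5]1(C)[C:7](c2ccc(F)cc2)=[N:2][O:4][CH2:6]1`

Taken from left to right as drawn, the one reaction is a 1,3-dipolar cycloaddition of a nitrile oxide to an alkene and so is the other.

A single group changes between the two reactions: where the formyl member has a formyl group on C5 of the alkene, the methyl member has a methyl group. The left-hand side of each reaction holds two molecules. One is the same in both members, the nitrile oxide: a para-fluorophenyl group on C7, C7 triple-bonded to N2, and N2 bonded to O4, with a formal positive charge on N2 and a formal negative charge on O4. The other is the alkene, with a double bond between C5 and C6; C6 is a methylene end, and C5 bears one methyl group in both members beside the group that changes. The right-hand side of each reaction is one molecule with a ring of five atoms, running C5, C7, N2, O4, C6 and back to C5. Two bonds are new on that side: C7-C5 forms, and O4-C6 forms. C5-C6 drops to a single bond and C7-N2 drops to a double bond, so each of these two loses one bond as drawn and no pair of atoms is parted. The formal charges on N2 and O4 are gone. The changed group sits directly on C5, an atom that takes a new bond, on both sides of the reaction. On the right-hand side it lies outside the ring, on the ring atom joined to both C6 and C7.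

Two reaction energies within 1.0 kcal/mol of each other are too close to call; otherwise the more negative one is named as the lower; neither the kind of energy nor the medium changes: each number is an electronic reaction energy in the gas phase; reactants and products keep the structures optimised at B3LYP-D3(BJ)/def2-SVP, at whichever level their energy is computed; right-hand side less left-hand side, taken between the separate, relaxed molecules of the two sides: that is either member's reaction energy.

The reaction energies at B3LYP-D3(BJ)/def2-SVP are -36.8 kcal/mol (the formyl member) and -39.2 kcal/mol (the methyl member), so that the methyl member lies 2.4 kcal/mol lower.

Taken at ωB97M-V/def2-TZVP, the reaction energy is -43.5 kcal/mol in the formyl member's case and -46.0 kcal/mol in the methyl member's, so that the methyl member lies 2.5 kcal/mol lower.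

The difference, the methyl member's reaction energy less the formyl member's, is itself a reaction energy: that of a formal exchange, the methyl member's reaction run forwards and the formyl member's run backwards.

Between B3LYP-D3(BJ)/def2-SVP and ωB97M-V/def2-TZVP the shifts in reaction energy are -6.7 kcal/mol for the formyl member, -6.8 kcal/mol for the methyl member; the difference reads -2.4 kcal/mol at B3LYP-D3(BJ)/def2-SVP and -2.5 kcal/mol at ωB97M-V/def2-TZVP and so changes by 0.1 kcal/mol.

The count for this class covers 865 pairs built from 961 reactions: the median shift of a reaction energy is 7.1 kcal/mol in size, the median change of a difference 0.5 kcal/mol; eight in ten differences change by 1.1 kcal/mol or less; 624 pairs can be ranked at B3LYP-D3(BJ)/def2-SVP, and at ωB97M-V/def2-TZVP the ranking is unchanged in 542, reversed in none and lost, as too close, in 82; this pair was itself counted.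

If the pair is a new one of this class, carry the difference at B3LYP-D3(BJ)/def2-SVP over unchanged; eight times out of ten the difference at ωB97M-V/def2-TZVP lies within 1.1 kcal/mol of that; the lower member stays the lower in 542 of 624 pairs that can be ranked; single reaction energies are shifted at least twice as much, 7.1 kcal/mol against 0.5 kcal/mol in the median; whether either level is right in itself, these counts do not say.

This pair's own difference changes by 0.1 kcal/mol between the two settings, within the rule's 1.1 kcal/mol; the methyl member stays the lower member, at B3LYP-D3(BJ)/def2-SVP and at ωB97M-V/def2-TZVP.

How often such an estimate holds was counted on some computed cases of the class; for further cases it may hold less often.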